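The case discussed here is best opened with what the drawing itself offers: `C=[CH:7][N:4](C)C.[H]/[N:6]=[CH:1]/N>>C=[CH:7][NH:6][C@H:1](N)[N:4](C)C`. In the first partner, `C=[CH:7][N:4](C)C`, C7 is a vinyl carbon. It is doubly bonded to a terminal methylene group and singly bonded to N4, and N4 carries two methyl groups. In the second partner, `[H]/[N:6]=[CH:1]/N`, C1 is doubly bonded to N6 and carries one hydrogen and an amino group, while N6 carries one hydrogen. In the drawn product, `C=[CH:7][NH:6][C@H:1](N)[N:4](C)C`, C1 bears its hydrogen, its amino group, the dimethylamino nitrogen N4 and the nitrogen N6. N6 in turn bears one hydrogen and the vinyl group, whose methylene end is untouched. Comparison of the two sides settles the bookkeeping: two bonds form, N4-C1 and C7-N6, one breaks, N4-C7, and C1-N6 drops to a single bond. The atoms C7, N4, C1 and N6 are the reacting atoms, and at the transition state they form a ring of four atoms.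

A forecast made from the structures alone supplies the expectations for this discussion. The forecaster reasoned that orbitals would match poorly in an exchange through four centres, and it concluded that this would weigh on the barrier. The forecaster argued that the lone pair of N4 would make it a good nucleophile, and it judged C1 to be the electrophilic carbon of an imine. The natural first event should be N4 reaching for C1, with electron density pushed onto N6. N6 should then become strongly basic and close onto C7, and the old N4-C7 bond should let go last. The transition state should be central. The path would show two distinguishable phases around it, the first given to N4-C1 and the second to the swap of nitrogen at C7.

The calculation can now be followed from the reactant end. What follows is electronic energy at B3LYP-D3(BJ)/def2-SVP in the gas phase wherever nothing else is named, with each barrier counted from the complex of the two partners. By bond order is meant the Wiberg bond order in the IAO basis.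

Three bonds of the ring of four atoms deserve attention on the climb: the two new contacts N4-C1 and C7-N6, and the old bond N4-C7. 26% into the stretch of the path in which the bonds change, the electronic energy at B3LYP-D3(BJ)/def2-SVP in the gas phase stands at 49.8 kcal/mol above the complex of the two partners; N4-C1 is 2.00 Å long (bond order 0.24), C7-N6 is 2.06 Å long (0.21), N4-C7 is 1.48 Å long (0.96).

Where, then, does the top of the climb lie? The transition state lies at 48% of the stretch of the path in which the bonds change. At that saddle point the calculation finds a barrier in electronic energy above the complex of the two partners at B3LYP-D3(BJ)/def2-SVP in the gas phase that comes to 65.3 kcal/mol. Beside it stands a barrier in electronic energy above the complex of the two partners at ωB97M-V/def2-TZVP//B3LYP-D3(BJ)/def2-SVP in the gas phase that comes to 63.3 kcal/mol. As for the height, the blind forecast of 38.0 kcal/mol for the barrier in electronic energy above the complex of the two partners at B3LYP-D3(BJ)/def2-SVP in the gas phase lies 27.3 kcal/mol under the calculated value. The blind forecast that the transition state would be central holds: judged by how far the bond changes have come, the transition state is central.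

How does the old bond stand against the two new ones at the saddle point? At the transition state, N4-C1 is further along than N4-C7, and at the transition state, N4-C7 is less advanced than C7-N6.

Do the bonds change together or one after the other? The spacing of the changes can be read from the place where each bond passes its midpoint. N4-C1 is half changed at 41% of the stretch of the path in which the bonds change, and C7-N6 is half changed at 48% of that stretch. N4-C7 is half changed at 62% of that stretch. In the computed path, along the path N4-C1 changes before N4-C7. On the sequence of the two new bonds, the blind forecast that N4-C1 would change before C7-N6 along the path has the numbers leaning in its favour: the midpoints put N4-C1 ahead, though the lead is not wide enough on every measure for a firm call. The forecast that the path would run in two stages does not hold: along the path the bonds change in one stage.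

The same three bonds are worth reading once more on the far side of the saddle point, where the ring of four atoms has given way to the new connections. 74% into the stretch of the path in which the bonds change, the electronic energy at B3LYP-D3(BJ)/def2-SVP in the gas phase stands at 46.3 kcal/mol above the complex of the two partners; N4-C1 is 1.54 Å long (bond order 0.87), C7-N6 is 1.51 Å long (0.95), N4-C7 is 1.86 Å long (0.34). At 74% of that stretch the path is not yet at its end: the energy there lies 44.7 kcal/mol above the minimum at the product end of the path. Next comes a reaction energy of 1.6 kcal/mol in electronic energy between the minima at the two ends of the path at B3LYP-D3(BJ)/def2-SVP in the gas phase.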